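`CC(C)[C:2](=[O:5])[CH:9]=[C:6]=[O:1].[CH:10]#[CH:7]`

Two bonds have to be made, O5-C10 and C6-C7, in the reaction `CC(C)[C:2](=[O:5])[CH:9]=[C:6]=[O:1].[CH:10]#[CH:7]>>CC(C)[c:2]1[o:5][cH:10][cH:7][c:6](=[O:1])[cH:9]1`. As drawn, from left to right, this step is a [4+2] cycloaddition of an alpha-oxoketene with an alkyne to a 4H-pyran-4-one. Every pair of atoms joined on the left stays joined on the right, and no bond has to be broken outright. One reactant is `CC(C)[C:2](=[O:5])[CH:9]=[C:6]=[O:1]`, an open chain that carries a ketone and a ketene: C2 bears an isopropyl group, is double-bonded to O5 and singly bonded to C9, while C9 bears one hydrogen and is double-bonded to C6, which is in turn double-bonded to O1. The other reactant is ethyne, `[CH:10]#[CH:7]`, with a triple bond between C10 and C7 and one hydrogen on each of these carbons. At the reacting atoms, O5 has C2 as its sole neighbour, and C6 has C9 and O1 as its neighbours and carries no hydrogen. The product `CC(C)[c:2]1[cH:9][c:6](=[O:1])[cH:7][cH:10][o:5]1` is a single molecule with a six-membered ring of O5, C2, C9, C6, C7 and C10, and O1 stands on C6 as a carbonyl oxygen. In the drawing, O5-C2 drops to a single bond, C2-C9 rises to a double bond, C9-C6 drops to a single bond, and C10-C7 drops to a double bond. A reaction energy is the difference between the separate, relaxed molecules of the two sides; only the level of the energy changes: the geometries are those of B3LYP-D3(BJ)/def2-SVP; the comparison is of electronic energies in the gas phase. For this step the calculation gives a reaction energy of -64.9 kcal/mol at B3LYP-D3(BJ)/def2-SVP and of -58.6 kcal/mol at ωB97M-V/def2-TZVP, a shift of +6.3 kcal/mol. In this class, with 277 steps counted, the shift has a median of +6.0 kcal/mol, eight of ten from +4.5 kcal/mol to +7.2 kcal/mol; among those counted, this step lies inside that span. On a further step of the class, add 6.0 kcal/mol to its reaction energy at B3LYP-D3(BJ)/def2-SVP to estimate the one at ωB97M-V/def2-TZVP, usually to within 1.5 kcal/mol, as far as that span reaches from the median; such a margin covers the move from one level to the other and says nothing of the error left at the second. Applied to this step, the rule turns -64.9 kcal/mol into -58.9 kcal/mol (plus 6.0 kcal/mol), against -58.6 kcal/mol at ωB97M-V/def2-TZVP; the difference, 0.3 kcal/mol, is inside the margin.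

How often such an estimate holds was counted on some computed cases of the class; for further cases it may hold less often.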